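Let us write the step on the board and look at it: `[N-:8]=[N+:1]=[O:6].COC(=O)CC[C:3]#[CH:5]>>COC(=O)CC[c:3]1[o:6][n:1][n:8][cH:5]1`. The forecaster thought at once that nitrous oxide would be a reluctant reagent. As drawn, from left to right, this step is a 1,3-dipolar cycloaddition of nitrous oxide to an alkyne. Partner A is `[N-:8]=[N+:1]=[O:6]`, which bears N1, O6 and N8, and partner B is `[CH:5]#[C:3]CCC(=O)OC`, which bears C3 and C5. We can read the essentials straight off the drawing. Two new bonds form, O6-C3 and N8-C5, and the product carries a five-membered ring. C3 bears the chain that ends in the ester group, and C5 bears a hydrogen.

Let us follow that first thought through. The forecaster reasoned that the terminal nitrogen and the oxygen were both electronegative and that the molecule was very stable. It reasoned that bending this molecule toward the shape of the ring would be costly. The forecaster judged that the ester group would be too remote to influence the triple bond, with two methylene units between it and C3. The forecaster concluded that both points should push the barrier up.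

The forecaster expected the two new bonds to be unequal at the transition state. It reasoned, probably mistakenly, that N8 would be the more nucleophilic end, with the larger orbital coefficient; in nitrous oxide the nucleophilic end is usually taken to be the oxygen. It assumed that C5 would be the more accessible carbon and, probably mistakenly, the more electron-poor one; the terminal carbon of such an alkyne is usually the more electron-rich. In the forecaster's view, the oxygen end should hang back through its electronegativity and the substituent on C3, and that distance should stay long. The forecaster inferred that N8-C5 would be the shorter of the two distances. The forecaster pictured a reaction that would still release energy, with two strong sigma bonds replacing weaker pi bonds. It concluded that the transition state should sit central along the path.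

Now we ask the calculation. The path runs in one stage. We start at the nitrogen end, where the optimised structure has an N8-C5 distance of 2.02 Å at the transition state. The forecast of 2.15 Å for N8-C5 is 0.13 Å longer than the calculated value and counts as a hit. At the oxygen end we find an O6-C3 distance of 2.16 Å. The forecast of 2.45 Å for O6-C3 is 0.29 Å longer than the calculated value. For scale, the path ends with an N8-C5 distance of 1.37 Å at the product end of the path and an O6-C3 distance of 1.33 Å.

We turn to bond orders, and charges are IAO charges and bond orders are Wiberg bond orders in the IAO basis, at B3LYP-D3(BJ)/def2-SVP. The saddle point carries N8-C5 with a bond order of 0.39 at the transition state and O6-C3 with a bond order of 0.27. Within the partners we have O6-N1 with a bond order of 1.43, N1-N8 with a bond order of 2.12 and C3-C5 with a bond order of 2.48. N8-C5 has made 31% of its change in bond order, and O6-C3 has made 22% of its change in bond order. The two forming bonds have made 27% of their change in bond order on average. The blind forecast that the transition state would be central does not hold: this is an early transition state.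

In which direction does charge travel between the partners? Partner B has given up 0.10 e of charge at the transition state, and partner A has taken up 0.10 e of charge at the transition state. On the orbital side, the gap from the HOMO of partner B to the LUMO of partner A at B3LYP-D3(BJ)/def2-SVP, 6.8 eV, is smaller than the gap from the HOMO of partner A to the LUMO of partner B at B3LYP-D3(BJ)/def2-SVP, 9.5 eV.

Now for energies: what follows is electronic energy at ωB97M-V/def2-TZVP on geometries from B3LYP-D3(BJ)/def2-SVP in the gas phase, with each barrier counted from the separated molecules, wherever nothing else is named. What does it take to reach this geometry? The 29.9 kcal/mol of electronic energy to distort partner A, the 8.9 kcal/mol of electronic energy to distort partner B and the electronic interaction energy of -15.9 kcal/mol between them add up to the barrier of 22.9 kcal/mol in electronic energy above the separated molecules at B3LYP-D3(BJ)/def2-SVP in the gas phase. Over the whole step the calculation gives a -47.2 kcal/mol reaction energy in electronic energy between the separate, relaxed molecules of the two sides at ωB97M-V/def2-TZVP//B3LYP-D3(BJ)/def2-SVP in the gas phase. For the climb itself, with the saddle point and the minima on both sides kept as optimised at B3LYP-D3(BJ)/def2-SVP, the barrier in electronic energy above the separated molecules in the gas phase comes to 22.9 kcal/mol at B3LYP-D3(BJ)/def2-SVP, 20.7 kcal/mol at B3LYP-D3(BJ)/6-31G(d), 28.5 kcal/mol at ωB97X-D/6-311+G(d,p), 27.6 kcal/mol at ωB97X-D/def2-SVP and 28.4 kcal/mol at ωB97M-V/def2-TZVP. The blind forecast of 27.0 kcal/mol for the barrier in electronic energy above the separated molecules at ωB97M-V/def2-TZVP//B3LYP-D3(BJ)/def2-SVP in the gas phase lies 1.4 kcal/mol under the calculated value and counts as a hit.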